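The bonds to be made and broken are read from the labels of `CO[C:6]1=[C:4](C(C)(C)C)[CH2:9][S:5](=O)(=O)[CH2:8]1>>CO[C:6]([C:4](C(C)(C)C)=[CH2:9])=[CH2:8].O=[S:5]=O`. The step drawn here, read from left to right, is a cheletropic loss of sulfur dioxide from a 3-sulfolene to a diene. On the left stands a single molecule with a five-membered ring. The ring runs through C6, C4, C9, S5 and C8. S5 is the ring's sulfur and carries two oxygens, each by a double bond. Its ring neighbours C9 and C8 are methylene carbons, each with two hydrogens. C4 and C6 share the ring's carbon-carbon double bond. C4 carries a tert-butyl group, and C6 carries a methoxy group, bound through its oxygen. On the right stand two separate molecules. One is sulfur dioxide, made of S5 and its two oxygens. The other is an open-chain diene, a carbon chain running C9, C4, C6, C8 with a methylene end at C9 and another at C8. Two bonds break, C9-S5 and C8-S5. No pair of atoms is newly joined on the product side. C9-C4 rises to a double bond, C6-C8 rises to a double bond, and C4-C6 drops to a single bond. The comparison is of electronic energies in the gas phase; the two levels differ in how the energy is computed, not in the structures: the geometries are those of B3LYP-D3(BJ)/def2-SVP; reaction energies are differences between the separate, relaxed molecules of the two sides. This step's reaction energy reads 6.8 kcal/mol at B3LYP-D3(BJ)/def2-SVP and 12.2 kcal/mol at B3LYP-D3(BJ)/def2-TZVP; that is a shift of +5.4 kcal/mol. In this class, with 493 steps counted, the median shift is +4.1 kcal/mol and eight of ten fall between +2.3 kcal/mol and +5.6 kcal/mol; this step, one of those counted, lies inside that span. For a further step in this class, add 4.1 kcal/mol to its reaction energy at B3LYP-D3(BJ)/def2-SVP to estimate the one at B3LYP-D3(BJ)/def2-TZVP, give or take 1.8 kcal/mol, as far as that span reaches from the median; what the margin covers is the shift's spread among the counted steps, not the error of either level. This step by the rule: 6.8 kcal/mol plus 4.1 kcal/mol comes to 10.9 kcal/mol; the calculation at B3LYP-D3(BJ)/def2-TZVP has 12.2 kcal/mol, 1.3 kcal/mol away, inside the margin.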